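`COC(=O)[N:9]=[N+:7]=[N-:4].COC(=O)C[C:6]#[CH:5]>>COC(=O)C[c:6]1[n:9](C(=O)OC)[n:7][n:4][cH:5]1`

`COC(=O)[N:9]=[N+:7]=[N-:4].FC(F)[C:6]#[CH:5]>>COC(=O)[n:9]1[n:7][n:4][cH:5][c:6]1C(F)F`

Each of the two reactions drawn here, read from left to right, is a 1,3-dipolar cycloaddition of an azide to an alkyne.

The single change between the two structures is the group on C6 of the alkyne: the (methoxycarbonyl)methyl member carries there a methylene bearing a methyl ester, and the difluoromethyl member a carbon bearing two fluorine atoms and one hydrogen. That group stands directly on a reacting atom, one that gains a bond. Everything else is shared. The azide in both is methoxycarbonyl azide, with the carbonyl carbon on N9 and the chain running N9, N7, N4; N7 carries the formal positive charge and N4 the formal negative one. The alkyne in both has the triple bond C6-C5, and C5 is the terminal carbon, with its hydrogen. In both reactions two bonds form: N9-C6 and N4-C5. No bond is drawn as breaking; C6-C5 and N7-N4 both stay as bonds of the new ring. Each product is a triazole, a five-membered ring of three nitrogen atoms and two carbon atoms. Its atoms run C6, N9, N7, N4, C5, with the methoxycarbonyl group on N9, the varied group on the neighbouring C6 and the hydrogen on C5.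

The two barriers have the same kind of zero: the separated molecules; the kind of energy and the level stay the same throughout: electronic energy, at B3LYP-D3(BJ)/def2-SVP; two barriers that lie 1.0 kcal/mol or less apart count as too close to call; both media use one set of geometries, optimised in the gas phase.

In the gas phase the barrier is 10.2 kcal/mol for the (methoxycarbonyl)methyl member and 12.4 kcal/mol for the difluoromethyl member, a gap of 2.2 kcal/mol with the (methoxycarbonyl)methyl member as the lower.

In a conductor-like polarizable continuum model of toluene one finds a barrier of 12.2 kcal/mol for the (methoxycarbonyl)methyl member and of 13.8 kcal/mol for the difluoromethyl member, a gap of 1.6 kcal/mol with the (methoxycarbonyl)methyl member as the lower.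

Going from the gas phase to the conductor-like model of toluene, the barrier of the (methoxycarbonyl)methyl member moves by +2.0 kcal/mol, that of the difluoromethyl member by +1.4 kcal/mol; the difluoromethyl member's barrier less the (methoxycarbonyl)methyl member's makes a gap of +2.2 kcal/mol before the change and of +1.6 kcal/mol after, a move of 0.6 kcal/mol.

Across 420 counted pairs of 327 reactions in this class, 1.2 kcal/mol is the median size of a barrier's move and 0.2 kcal/mol that of a gap's; eight of ten gaps move by 0.5 kcal/mol or less; the order that is called in the gas phase, in 226 pairs, stands in the conductor-like model of toluene in 201, is turned round in none and is too close to call in 25; this pair is one of those counted.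

Where a further pair of the class comes in, the gap in the gas phase stands for the gap in the conductor-like model of toluene, give or take 0.5 kcal/mol in eight cases of ten; a single barrier is another matter: its median move, 1.2 kcal/mol, is at least twice the gap's, 0.2 kcal/mol; how true the continuum model is lies outside these numbers.

For this pair the gap's move is 0.6 kcal/mol: beyond the 0.5 kcal/mol that covers eight cases of ten; the pair's order holds: the (methoxycarbonyl)methyl member has the lower barrier in the gas phase and in the conductor-like model of toluene.

How often such an estimate holds was counted on some computed cases of the class; for further cases it may hold less often.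

Outside that comparison, on the same geometries, the more reliable ωB97M-V/def2-TZVP gives gas-phase barriers of 17.6 kcal/mol for the (methoxycarbonyl)methyl member and 19.3 kcal/mol for the difluoromethyl member.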